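A: Begin with what the forecaster could see. It had the two drawn structures, the list of bonds that change, the method and the medium. It had no energy, no length and no bond order from the calculation.

B: And the structures themselves?

A: The reactant is `[H]/[N:9]=[C:7](\N)[CH:3]1C(=C)[CH:4]1[OH:5]`. A three-membered carbon ring carries an exocyclic methylene group. C4 bears the hydroxyl group, O5 with H5. C3 bears the amidine carbon C7, which is drawn with a double bond to N9. The product is `C=C([CH:4]=[O:5])[CH:3]=[C:7](N)[NH2:9]`, an open chain with an aldehyde at C4.

B: Which bonds have to move?

A: N9-H5 forms. O5-H5 breaks, and C4-C3 breaks, which opens the ring. In the drawings C4-O5 rises to a double bond, C7-C3 rises to a double bond, and C7-N9 drops to a single bond. The reacting atoms H5, O5, C4, C3, C7 and N9 close a ring of six atoms at the transition state.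

B: How did the forecaster get from there to a barrier?

A: The forecaster reasoned that hydrogen transfers of this kind would usually be costly. It reasoned that the opening of the small ring and a basic nitrogen as receiver of H5 should make this one cheaper. The forecaster thought that H5 should already stand close to N9, so that little reorganisation would be needed. It expected a barrier between those two limits.

B: And the look of the transition state?

A: The forecaster expected the step to release much energy, since a weak ring bond would be traded for a carbonyl group and a conjugated alkene. The forecaster concluded that the transition state should therefore be early. It expected H5 to be still closer to O5 than to N9, and it guessed both distances on that footing.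

B: Then the geometry. Where does H5 start?

A: The optimised reactant has O5-H5 measuring 0.99 Å at the reactant end of the path. At the saddle point the same bond appears as O5-H5 measuring 1.15 Å at the transition state. The forecast of 1.15 Å for O5-H5 is exactly the calculated value and counts as a hit.

B: The other side of H5?

A: The calculation finds N9-H5 measuring 1.34 Å, and the path ends with N9-H5 measuring 1.02 Å at the product end of the path. On this distance, the blind forecast of 1.40 Å for N9-H5 at the transition state is 0.06 Å longer than the calculated value and counts as a hit.

B: What of the ring bond?

A: It goes from C4-C3 measuring 1.57 Å at the reactant end of the path to C4-C3 measuring 1.88 Å at the transition state.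

B: Lengths of different bonds are awkward to set side by side. Is there a common scale?

A: Bond orders supply one. A word on definitions: the charges are IAO charges and the bond orders are of Wiberg's kind, in the IAO basis, at B3LYP-D3(BJ)/def2-SVP. For the hydrogen in flight, O5-H5 stands at 40% of its change in bond order at the transition state, and N9-H5 stands at 40% of its change in bond order. For the ring bond, C4-C3 stands at 35% of its change in bond order.

B: Do the two bonds to H5 keep pace along the way?

A: Yes: along the path O5-H5 and N9-H5 change together. As for the whole course, the path runs in one stage.

B: And the overall position of the saddle point?

A: On average the three forming and breaking bonds stand at 38% of their change in bond order at the transition state. The blind forecast that the transition state would be early holds: this is an early transition state.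

B: Does charge pile up anywhere?

A: On C3 the computed values are -0.21 e on C3 at the reactant end of the path and -0.28 e on C3 at the transition state. On C4 they are 0.11 e on C4 at the reactant end of the path and 0.16 e on C4 at the transition state.

B: Now the energies. Under which convention?

A: Here energies are given in electronic energy at ωB97M-V/def2-TZVP//B3LYP-D3(BJ)/def2-SVP in the gas phase, unless something else is named, and a barrier is counted from the minimum at the reactant end of the path. Between the two ends the computed result is a -24.7 kcal/mol reaction energy in electronic energy between the minima at the two ends of the path at ωB97M-V/def2-TZVP//B3LYP-D3(BJ)/def2-SVP in the gas phase.

B: How high is the climb?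

A: With the geometry method itself one obtains a barrier in electronic energy above the minimum at the reactant end of the path at B3LYP-D3(BJ)/def2-SVP in the gas phase that comes to 7.4 kcal/mol. A second functional yields a barrier in electronic energy above the minimum at the reactant end of the path at M06-2X/def2-TZVP//B3LYP-D3(BJ)/def2-SVP in the gas phase that comes to 10.2 kcal/mol. The reference method returns a barrier in electronic energy above the minimum at the reactant end of the path at ωB97M-V/def2-TZVP//B3LYP-D3(BJ)/def2-SVP in the gas phase that comes to 10.0 kcal/mol. Against that number, the blind forecast of 27.0 kcal/mol for the barrier in electronic energy above the minimum at the reactant end of the path at ωB97M-V/def2-TZVP//B3LYP-D3(BJ)/def2-SVP in the gas phase lies 17.0 kcal/mol over the calculated value.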